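What has to be known at the start is which atoms make up the ring in which the bonds change. The reaction as drawn is `CC(=O)O/[CH:9]=[CH:2]/[CH:8]=[CH:7]/C.c1coc([CH:4]=[O:1])n1>>CC(=O)O[C@@H:9]1[CH:2]=[CH:8][C@H:7](C)[O:1][C@@H:4]1c1ncco1`. At the saddle point the reacting atoms C9, C2, C8, C7, O1 and C4 form a ring of six atoms, and the transition state is endo. What sits on that ring? C9 carries the oxygen of the acetate group, C7 carries the methyl group, and C4 is the aldehyde carbon, bonded to the oxazole ring. Which bonds must change? C9-C4 forms and C7-O1 forms. C9-C2 drops to a single bond, C8-C7 drops to a single bond, and C2-C8 rises to a double bond. C4-O1 drops to a single bond.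

As drawn, from left to right, this step is a hetero-Diels-Alder reaction of a diene with a heterodienophile.

The saddle point and the minima on both sides were optimised at B3LYP-D3(BJ)/def2-SVP, and every other level is a single point on those geometries. A sceptic asks three things here. How high is the barrier at the level of the geometry? What do the two single points give? And how far does each stand from the geometry's own level?

Unless something else is named, barriers are counted from the separated molecules and given in electronic energy, in the gas phase, at B3LYP-D3(BJ)/def2-SVP.

The geometry's own level yields a barrier of 14.9 kcal/mol at B3LYP-D3(BJ)/def2-SVP in the gas phase, in electronic energy, above the separated molecules. The next single point changes the basis set and brings a barrier of 15.5 kcal/mol at B3LYP-D3(BJ)/6-31G(d)//B3LYP-D3(BJ)/def2-SVP in the gas phase, in electronic energy, above the separated molecules. The remaining single point changes both functional and basis set, and the calculation arrives at a barrier of 21.5 kcal/mol at M06-2X/def2-TZVP//B3LYP-D3(BJ)/def2-SVP in the gas phase, in electronic energy, above the separated molecules.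

What about the step as a whole, from the two reactants to the product? Its energy at the geometry's own level is a reaction energy of -22.9 kcal/mol at B3LYP-D3(BJ)/def2-SVP in the gas phase, in electronic energy, between the separate, relaxed molecules of the two sides. With the changed basis set the step comes out with a reaction energy of -22.3 kcal/mol at B3LYP-D3(BJ)/6-31G(d)//B3LYP-D3(BJ)/def2-SVP in the gas phase, in electronic energy, between the separate, relaxed molecules of the two sides. The remaining single point assigns it a reaction energy of -23.6 kcal/mol at M06-2X/def2-TZVP//B3LYP-D3(BJ)/def2-SVP in the gas phase, in electronic energy, between the separate, relaxed molecules of the two sides.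

Now the distance of each barrier from the geometry's own level, taken in the same order. For the changed basis set, going from B3LYP-D3(BJ)/def2-SVP to B3LYP-D3(BJ)/6-31G(d)//B3LYP-D3(BJ)/def2-SVP, in electronic energy in the gas phase, moves the barrier, counted from the separated molecules, by 0.6 kcal/mol: the two values count as about the same. For the remaining single point, going from B3LYP-D3(BJ)/def2-SVP to M06-2X/def2-TZVP//B3LYP-D3(BJ)/def2-SVP, in electronic energy in the gas phase, raises the barrier, counted from the separated molecules, by 6.6 kcal/mol.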